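`CS/[CH:6]=[CH:1]/[CH:4]=[CH2:8].C1COC([CH:5]=[O:9])O1`

Question: what happens to the barrier of this ring-forming reaction when the group on C5 is changed from 2-chlorophenyl to 1,3-dioxolan-2-yl?

The diene `[CH2:8]=[CH:4]/[CH:1]=[CH:6]/SC` carries a methylthio group on C6 and ends in the methylene carbon C8. The aldehyde `[O:9]=[CH:5]C1OCCO1` carries the 1,3-dioxolan-2-yl group on its carbonyl carbon C5, and the aldehyde `[O:9]=[CH:5]c1ccccc1Cl` carries the 2-chlorophenyl group on that atom. O9 is the carbonyl oxygen. The reaction as drawn is `CS/[CH:6]=[CH:1]/[CH:4]=[CH2:8].C1COC([CH:5]=[O:9])O1>>CS[C@@H:6]1[CH:1]=[CH:4][CH2:8][O:9][C@H:5]1C1OCCO1`. C6-C5 forms and C8-O9 forms in the same step, so a six-membered ring closes. C1-C4 rises to a double bond, and C6-C1, C4-C8 and C5-O9 each drop to a single bond. The changed group stands directly on an atom that gains a bond.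

From these structures the forecaster reasoned that the two oxygens next to C5 would pull electron density out of the carbonyl. That pull should make C5 more electrophilic. The forecaster assumed that this aldehyde would give up no conjugation as C5 pyramidalized. The 2-chlorophenyl aldehyde would have to sacrifice conjugation of its carbonyl as C5 rehybridized. The forecaster concluded that the 1,3-dioxolan-2-yl member would have the lower barrier, with a gap set by that conjugation penalty.

What follows is electronic energy at ωB97M-V/def2-TZVP on geometries from B3LYP-D3(BJ)/def2-SVP in the gas phase, with each barrier counted from the separated molecules, wherever nothing else is named. The blind forecast that the 1,3-dioxolan-2-yl member would have the lower barrier holds: the barrier in electronic energy above the separated molecules at ωB97M-V/def2-TZVP//B3LYP-D3(BJ)/def2-SVP in the gas phase for the 1,3-dioxolan-2-yl member, 20.5 kcal/mol, is lower than that for the 2-chlorophenyl member, 26.6 kcal/mol. On the size of the gap, the blind forecast of 2.0 kcal/mol for the gap by which the 1,3-dioxolan-2-yl member would lie below the other, both barriers taken in electronic energy above the separated molecules at ωB97M-V/def2-TZVP//B3LYP-D3(BJ)/def2-SVP in the gas phase, came out 4.1 kcal/mol too small. In the calculation, the barrier in electronic energy above the separated molecules at ωB97M-V/def2-TZVP//B3LYP-D3(BJ)/def2-SVP in the gas phase of the 1,3-dioxolan-2-yl member lies 6.1 kcal/mol below that of the 2-chlorophenyl member. A second pair of barriers comes with the geometries themselves: the barrier in electronic energy above the separated molecules at B3LYP-D3(BJ)/def2-SVP in the gas phase for the 1,3-dioxolan-2-yl member, 13.4 kcal/mol, is lower than that for the 2-chlorophenyl member, 19.1 kcal/mol. At the product end of the step, the reaction energy in electronic energy between the separate, relaxed molecules of the two sides at ωB97M-V/def2-TZVP//B3LYP-D3(BJ)/def2-SVP in the gas phase for the 1,3-dioxolan-2-yl member, -30.7 kcal/mol, is lower than that for the 2-chlorophenyl member, -24.8 kcal/mol.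

Now the two transition states. Each has its reacting atoms in a ring of six atoms on the exo path, and the transition state is central in both members. The varied group sits on C5. The bond to take up next is C6-C5. In the optimised structures, C6-C5 at the transition state of the 1,3-dioxolan-2-yl member, 2.09 Å, is shorter than that bond at the transition state of the 2-chlorophenyl member, 2.27 Å. Then comes the other new bond, at the oxygen end of the ring: C8-O9 at the transition state of the 2-chlorophenyl member, 1.80 Å, is shorter than that bond at the transition state of the 1,3-dioxolan-2-yl member, 1.96 Å.

The charges come next, and the charges are IAO charges and the bond orders are of Wiberg's kind, in the IAO basis, at B3LYP-D3(BJ)/def2-SVP. The two members are about the same in the charge on C8 and the charge on C5, all at the transition state. Turning to the carbonyl oxygen, the charge on O9 at the transition state of the 2-chlorophenyl member, -0.40 e, is more positive than that at the transition state of the 1,3-dioxolan-2-yl member, -0.44 e.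

Does the charge on O9 go along with the barrier here?

In this pair the lower barrier in electronic energy above the separated molecules at ωB97M-V/def2-TZVP//B3LYP-D3(BJ)/def2-SVP in the gas phase goes with the more negative charge on O9 at the transition state.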